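`COC(=O)[C:9]1=[CH:6][C@@H:4]2[C@@H](C=O)C[C@H:1]1[O:3][C:5]2=O`

A: Start with the drawn bicycle. C5 is a lactone carbonyl carbon, bonded to C4 and to O3, and O3 is bonded to C1. O3 and C5 make up a bridge of two atoms between C1 and C4.

B: And the groups nearby?

A: C1 is bonded to C9, and C9 carries the methyl ester group. C9 is double-bonded to C6, and C6 is bonded to C4. The formyl group stands on the ring carbon next to C4, and a methylene links that carbon to C1.

B: Write out the reaction.

A: As drawn, it is `COC(=O)[C:9]1=[CH:6][C@@H:4]2[C@@H](C=O)C[C@H:1]1[O:3][C:5]2=O>>COC(=O)[C:9]1=[CH:1]C[C@H](C=O)[CH:4]=[CH:6]1.O=[C:5]=[O:3]`.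

B: Which bonds change?

A: C4-C5 breaks and C1-O3 breaks. O3-C5 rises to a double bond, and O3 and C5 leave as carbon dioxide. In the ring left behind, which has six carbons, C4-C6 rises to a double bond, C9-C1 rises to a double bond, and C6-C9 drops to a single bond.

A: The step drawn here, read from left to right, is a retro-Diels-Alder loss of carbon dioxide from the bicyclic adduct of a 2-pyrone and an alkene.

B: Two things are open. How high is the barrier, and how far does the number differ from one level to another? Where do the structures come from?

A: The saddle point and the minima on both sides were optimised at B3LYP-D3(BJ)/def2-SVP in the gas phase. Every other level is a single point on those geometries. Energies are given in electronic energy at B3LYP-D3(BJ)/def2-SVP in the gas phase and a barrier is counted from the reactant at its lowest located minimum, unless something else is named.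

B: Then the shifts come before the barriers. Take the basis set alone.

A: From B3LYP-D3(BJ)/def2-SVP to B3LYP-D3(BJ)/6-31G(d)//B3LYP-D3(BJ)/def2-SVP the barrier, counted from the reactant at its lowest located minimum, moves by 0.4 kcal/mol: the two values count as about the same; both barriers are in electronic energy in the gas phase.

B: And with another name for the method?

A: Next, from B3LYP-D3(BJ)/def2-SVP to M06-2X/6-311+G(d,p)//B3LYP-D3(BJ)/def2-SVP the barrier, counted from the reactant at its lowest located minimum, rises by 6.4 kcal/mol; both barriers are in electronic energy in the gas phase. With another level again, from B3LYP-D3(BJ)/def2-SVP to PBE0-D3(BJ)/def2-TZVP//B3LYP-D3(BJ)/def2-SVP the barrier, counted from the reactant at its lowest located minimum, rises by 3.7 kcal/mol; both barriers are in electronic energy in the gas phase.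

B: Two remain.

A: Here, from B3LYP-D3(BJ)/def2-SVP to ωB97M-V/def2-TZVP//B3LYP-D3(BJ)/def2-SVP the barrier, counted from the reactant at its lowest located minimum, rises by 6.4 kcal/mol; both barriers are in electronic energy in the gas phase. For the remaining one, from B3LYP-D3(BJ)/def2-SVP to ωB97X-D/6-311+G(d,p)//B3LYP-D3(BJ)/def2-SVP the barrier, counted from the reactant at its lowest located minimum, rises by 4.3 kcal/mol; both barriers are in electronic energy in the gas phase.

B: Now the barriers themselves, in that order. How high does each one stand?

A: Level after level on the same structures (the saddle point and the minima on both sides, from B3LYP-D3(BJ)/def2-SVP), the barrier in electronic energy above the reactant at its lowest located minimum in the gas phase reads 31.4 kcal/mol at B3LYP-D3(BJ)/def2-SVP, 31.0 kcal/mol at B3LYP-D3(BJ)/6-31G(d), 37.8 kcal/mol at M06-2X/6-311+G(d,p), 35.1 kcal/mol at PBE0-D3(BJ)/def2-TZVP, 37.8 kcal/mol at ωB97M-V/def2-TZVP and 35.7 kcal/mol at ωB97X-D/6-311+G(d,p).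

B: And the energy of the whole step, in the same order?

A: The calculation has a reaction energy of -4.2 kcal/mol at B3LYP-D3(BJ)/def2-SVP in the gas phase, in electronic energy, between the separate, relaxed molecules of the two sides. Next comes a reaction energy of -2.8 kcal/mol at B3LYP-D3(BJ)/6-31G(d)//B3LYP-D3(BJ)/def2-SVP in the gas phase, in electronic energy, between the separate, relaxed molecules of the two sides. Then comes a reaction energy of -4.3 kcal/mol at M06-2X/6-311+G(d,p)//B3LYP-D3(BJ)/def2-SVP in the gas phase, in electronic energy, between the separate, relaxed molecules of the two sides. The fourth entry is a reaction energy of -1.8 kcal/mol at PBE0-D3(BJ)/def2-TZVP//B3LYP-D3(BJ)/def2-SVP in the gas phase, in electronic energy, between the separate, relaxed molecules of the two sides. The fifth is a reaction energy of -3.5 kcal/mol at ωB97M-V/def2-TZVP//B3LYP-D3(BJ)/def2-SVP in the gas phase, in electronic energy, between the separate, relaxed molecules of the two sides. The sixth is a reaction energy of -6.2 kcal/mol at ωB97X-D/6-311+G(d,p)//B3LYP-D3(BJ)/def2-SVP in the gas phase, in electronic energy, between the separate, relaxed molecules of the two sides.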